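Which bonds have to be made in `Fc1c(F)c(F)c([N:9]=[N+:8]=[N-:6])c(F)c1F.C/[CH:1]=[CH:7]/[N+](=O)[O-]>>C[C@@H:1]1[N:6]=[N:8][N:9](c2c(F)c(F)c(F)c(F)c2F)[C@H:7]1[N+](=O)[O-]`? Two of them: N9-C7 and N6-C1. Read the labels with care. N9 is the azide nitrogen that carries the fluorinated ring, N6 is the azide nitrogen at the open end, C7 carries the nitro group, and C1 carries the methyl group. Does any bond have to break outright? In the drawing, none does. C7-C1 drops to a single bond, and N9-N8 drops to a single bond. Now walk round the product: C1, N6, N8, N9, C7 and back to C1, a ring of five atoms.

The step drawn here, read from left to right, is a 1,3-dipolar cycloaddition of an azide to an alkene.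

The saddle point and the minima on both sides were optimised at B3LYP-D3(BJ)/def2-SVP, and at the saddle point the reacting atoms form a ring of five atoms. Every other level you meet here is a single point on those structures. So what is open? How high is the barrier, what is the reaction energy, and how far do these numbers differ from level to level?

Unless something else is named, an energy here is an electronic energy at B3LYP-D3(BJ)/def2-SVP in the gas phase and a barrier is counted from the separated molecules. Begin at home: the climb to the saddle point is a 10.5 kcal/mol barrier above the separated molecules, in electronic energy at B3LYP-D3(BJ)/def2-SVP in the gas phase. Between the two ends of the step lies a -27.4 kcal/mol reaction energy between the separate, relaxed molecules of the two sides, in electronic energy at B3LYP-D3(BJ)/def2-SVP in the gas phase.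

Which level comes next? Take the one whose name opens in the same way as the geometry's own. The calculation there has an 18.7 kcal/mol barrier above the separated molecules, in electronic energy at B3LYP/6-31G(d)//B3LYP-D3(BJ)/def2-SVP in the gas phase. For the whole step you read a -20.3 kcal/mol reaction energy between the separate, relaxed molecules of the two sides, in electronic energy at B3LYP/6-31G(d)//B3LYP-D3(BJ)/def2-SVP in the gas phase. With B3LYP-D3(BJ)/def2-SVP as the reference, B3LYP/6-31G(d)//B3LYP-D3(BJ)/def2-SVP gives a barrier, counted from the separated molecules, that is 8.2 kcal/mol higher, in electronic energy in the gas phase.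

Now keep the basis set of the geometry's level and change the name in front of it. The climb comes out as a 10.3 kcal/mol barrier above the separated molecules, in electronic energy at PBE0-D3(BJ)/def2-SVP//B3LYP-D3(BJ)/def2-SVP in the gas phase. Across the step you have a -34.6 kcal/mol reaction energy between the separate, relaxed molecules of the two sides, in electronic energy at PBE0-D3(BJ)/def2-SVP//B3LYP-D3(BJ)/def2-SVP in the gas phase. With B3LYP-D3(BJ)/def2-SVP as the reference, PBE0-D3(BJ)/def2-SVP//B3LYP-D3(BJ)/def2-SVP moves the barrier, counted from the separated molecules, by no more than 0.2 kcal/mol, in electronic energy in the gas phase: the two values count as about the same.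

Two levels remain, each with a name and a basis set of its own. Take the first of them: the saddle point stands at a 14.8 kcal/mol barrier above the separated molecules, in electronic energy at M06-2X/6-311+G(d,p)//B3LYP-D3(BJ)/def2-SVP in the gas phase. The two ends are separated by a -31.8 kcal/mol reaction energy between the separate, relaxed molecules of the two sides, in electronic energy at M06-2X/6-311+G(d,p)//B3LYP-D3(BJ)/def2-SVP in the gas phase. With B3LYP-D3(BJ)/def2-SVP as the reference, M06-2X/6-311+G(d,p)//B3LYP-D3(BJ)/def2-SVP gives a barrier, counted from the separated molecules, that is 4.3 kcal/mol higher, in electronic energy in the gas phase.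

And the other one? Here you find a 16.7 kcal/mol barrier above the separated molecules, in electronic energy at ωB97M-V/def2-TZVP//B3LYP-D3(BJ)/def2-SVP in the gas phase. Beside it stands a -31.7 kcal/mol reaction energy between the separate, relaxed molecules of the two sides, in electronic energy at ωB97M-V/def2-TZVP//B3LYP-D3(BJ)/def2-SVP in the gas phase. With B3LYP-D3(BJ)/def2-SVP as the reference, ωB97M-V/def2-TZVP//B3LYP-D3(BJ)/def2-SVP gives a barrier, counted from the separated molecules, that is 6.2 kcal/mol higher, in electronic energy in the gas phase.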